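`C/[N:6]=[N+:7](\C)[N-:4]C.C[CH:2]=[CH2:5]`

Every nitrogen in the chain N6, N7, N4 carries a methyl group, C2 of the alkene carries one too, and C5 is a bare methylene end: `C/[N:6]=[N+:7](\C)[N-:4]C.C[CH:2]=[CH2:5]>>C[N:6]1[N:7](C)[N:4](C)[C@H:2](C)[CH2:5]1`. N6 is double-bonded to N7, N7 carries the formal plus charge and N4 the formal minus. The step drawn here, read from left to right, is a 1,3-dipolar cycloaddition of an azimine to an alkene. Two bonds form, N6-C5 and N4-C2. C5-C2 drops to a single bond, and N6-N7 drops to a single bond. The product is a five-membered ring of three nitrogens and two carbons, with a methyl group on every ring atom but C5.

The forecaster reasoned that the azimine should be a reactive dipole. It expected the nitrogen lone pairs to push the occupied frontier orbital high. The alkene was thought to be only a weak partner. The forecaster argued that the dipole would need only slight bending and that strong new bonds to nitrogen should keep the cost in check. For the overall energy, the forecaster reasoned that two new carbon-nitrogen single bonds should more than repay the two lost pi bonds. It expected the lost charge separation and three neighbouring lone pairs in a small ring to work against that, but it was mistaken about the charge separation, whose loss in itself favours the product.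

The saddle point in the calculation is the exo one, with its five reacting atoms in a ring. For the numbers, barriers are counted from the separated molecules; unless something else is named they are given in electronic energy, in the gas phase, at ωB97M-V/def2-TZVP//B3LYP-D3(BJ)/def2-SVP. The calculation gives this step a barrier in electronic energy above the separated molecules at ωB97M-V/def2-TZVP//B3LYP-D3(BJ)/def2-SVP in the gas phase that comes to 21.1 kcal/mol. The blind forecast of 14.0 kcal/mol for the barrier in electronic energy above the separated molecules at ωB97M-V/def2-TZVP//B3LYP-D3(BJ)/def2-SVP in the gas phase was 7.1 kcal/mol too low.

The first correction yields a barrier in electronic energy with zero-point energy above the separated molecules at ωB97M-V/def2-TZVP//B3LYP-D3(BJ)/def2-SVP in the gas phase that comes to 22.8 kcal/mol. Next on the ladder stands a barrier in enthalpy above the separated molecules at ωB97M-V/def2-TZVP//B3LYP-D3(BJ)/def2-SVP in the gas phase that comes to 21.9 kcal/mol. The next quantity is the one that sets the rate: the difference between the saddle point and the starting molecules at a given temperature and standard state. Here the calculation reaches a barrier in free energy (harmonic, 1 atm) above the separated molecules at ωB97M-V/def2-TZVP//B3LYP-D3(BJ)/def2-SVP in the gas phase that comes to 35.8 kcal/mol. Treating the low modes differently leaves a barrier in free energy (low modes after Grimme, 1 atm) above the separated molecules at ωB97M-V/def2-TZVP//B3LYP-D3(BJ)/def2-SVP in the gas phase that comes to 35.9 kcal/mol. Moving the standard state gives a barrier in free energy (harmonic, 1 M) above the separated molecules at ωB97M-V/def2-TZVP//B3LYP-D3(BJ)/def2-SVP in the gas phase that comes to 33.9 kcal/mol. With both changes the figure is a barrier in free energy (low modes after Grimme, 1 M) above the separated molecules at ωB97M-V/def2-TZVP//B3LYP-D3(BJ)/def2-SVP in the gas phase that comes to 34.0 kcal/mol.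

The two sides come out with a reaction energy of -32.5 kcal/mol in electronic energy between the separate, relaxed molecules of the two sides at ωB97M-V/def2-TZVP//B3LYP-D3(BJ)/def2-SVP in the gas phase. The blind forecast of -38.0 kcal/mol for the reaction energy in electronic energy between the separate, relaxed molecules of the two sides at ωB97M-V/def2-TZVP//B3LYP-D3(BJ)/def2-SVP in the gas phase was 5.5 kcal/mol too low. The same step also carries a reaction energy of -25.7 kcal/mol in electronic energy between the minima at the two ends of the path at ωB97M-V/def2-TZVP//B3LYP-D3(BJ)/def2-SVP in the gas phase. The method used for the geometries gives a reaction energy of -20.4 kcal/mol in electronic energy between the minima at the two ends of the path at B3LYP-D3(BJ)/def2-SVP in the gas phase.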